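Here is the step as drawn: `CC(C)(C)c1cc[c:3](=[O:8])[nH:7]c1.[OH2:1]>>CC(C)(C)c1cc[c:3]([OH:8])[n:7]c1.[OH2:1]`. In the ring, C3 carries the carbonyl oxygen O8, and its ring neighbour N7 carries the hydrogen H7. A tert-butyl group stands on the ring, and a single ring carbon separates its point of attachment from N7. The step drawn here, read from left to right, is a tautomerisation by a 1,3-proton shift over one relay molecule. Partner A is `CC(C)(C)c1cc[c:3](=[O:8])[nH:7]c1`, which bears C3, N7, O8 and H7, and partner B is `[OH2:1]`, which bears O1 and H1.

Read off the drawing, H7-O1 and O8-H1 form, H7-N7 and O1-H1 break, and C3-O8 drops to a single bond. Partner B hands H1 to O8 and takes H7 from N7. How long are these four bonds at the transition state? The optimised structure has H7-O1 at 1.33 Å and O8-H1 at 1.08 Å and H7-N7 at 1.19 Å and O1-H1 at 1.42 Å at the transition state. The two bonds that break start out as H7-N7 measuring 1.02 Å at the reactant end of the path and O1-H1 measuring 0.99 Å. The two that form end as H7-O1 measuring 0.99 Å at the product end of the path and O8-H1 measuring 0.99 Å.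

The next question needs a measure. By bond order is meant the Wiberg bond order in the IAO basis, by charge the IAO charge, at B3LYP-D3(BJ)/ma-def2-SVP (with p functions on hydrogen). How far has each of the four bonds come, and do the two bonds at H1 change at the same pace as those at H7? On the H1 side, O8-H1 has made 73% of its change in bond order at the transition state, and O1-H1 has made 70% of its change in bond order. On the H7 side, H7-O1 has made 43% of its change in bond order, and H7-N7 has made 41% of its change in bond order. O8-H1 is further along than H7-O1 at the transition state, and at the transition state, O1-H1 is further along than H7-N7. Along the path O8-H1 and O1-H1 change together, and along the path the bonds change in one stage. Where between reactant and product does the transition state lie? On average the four forming and breaking bonds stand at 57% of their change in bond order at the transition state, and the transition state is central. Over at the carbonyl, the calculation reports a bond order of 1.20 for C3-O8 at the transition state.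

What happens to the charge on the two oxygens while the hydrogens cross? The carbonyl oxygen carries -0.60 e on O8 at the reactant end of the path and -0.52 e on O8 at the transition state. The oxygen of partner B carries -0.78 e on O1 at the reactant end of the path and -0.85 e on O1 at the transition state.

Only now comes the height of the step. What follows is electronic energy at ωB97M-V/def2-TZVP on geometries from B3LYP-D3(BJ)/ma-def2-SVP (with p functions on hydrogen) in a conductor-like polarizable continuum model of water wherever nothing else is named, with each barrier counted from the complex of the two partners; the geometries were optimised in that medium too. For this step the calculation gives a barrier of 16.7 kcal/mol at ωB97M-V/def2-TZVP//B3LYP-D3(BJ)/ma-def2-SVP (with p functions on hydrogen) in a conductor-like polarizable continuum model of water, in electronic energy, above the complex of the two partners. What does it cost to bend each partner into its shape at the saddle point? The electronic distortion energy of partner B at B3LYP-D3(BJ)/ma-def2-SVP (with p functions on hydrogen) in a conductor-like polarizable continuum model of water, 52.8 kcal/mol, is larger than that of partner A, 17.2 kcal/mol. And where does the step end? Its path closes with a reaction energy of 4.2 kcal/mol at ωB97M-V/def2-TZVP//B3LYP-D3(BJ)/ma-def2-SVP (with p functions on hydrogen) in a conductor-like polarizable continuum model of water, in electronic energy, between the minima at the two ends of the path.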